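At the reactant end of the path, before any bond has started to change, stands `C1CC([C:3](=[O:4])/[CH:6]=[CH:5]\[O:8][SiH3:9])C1`. The product end of the path holds `C1CC(/[C:3]([O:4][SiH3:9])=[CH:6]/[CH:5]=[O:8])C1`. As drawn, from left to right, this step is a 1,5-shift of a silyl group between the two oxygens of a silyl enol ether of a 1,3-dicarbonyl compound.

What is the reactant, atom by atom? C3 is a ketone carbon, double-bonded to O4. C3 is also joined to C6, C6 is double-bonded to C5, and C5 carries O8 through a single bond. O8 in turn carries the silyl group, whose silicon is Si9 with three hydrogens on it. As drawn, C3 and O8 stand cis across the double bond between C6 and C5. O4 and O8 are the two oxygens at the ends of the chain of three carbons C3, C6 and C5.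

What does the product hold at the same atoms? Si9 stands on O4, and O8 carries no silicon. C5 is now an aldehyde carbon, double-bonded to O8. C3 is double-bonded to C6 and carries O4 through a single bond. As drawn, O4 and C5 stand cis across that new double bond.

Which bonds change, then? O4-Si9 forms and O8-Si9 breaks. Along the chain between the oxygens the drawn bonds shift: C3-C6 rises to a double bond, C5-O8 rises to a double bond, O4-C3 drops to a single bond and C6-C5 drops to a single bond.

What sits on the reacting atoms beyond these bonds? C3 bears a cyclobutyl group at both ends of the path, joined through a ring carbon that has no label. That group is a saturated ring of four carbons with no further substituent. C6 and C5 each carry one hydrogen at both ends of the path. The three hydrogens stay on Si9 throughout. The two oxygens therefore differ in their neighbours as drawn: O4 is attached to the carbon bearing the cyclobutyl group, and O8 to a carbon bearing hydrogen.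

Energies are electronic, at B3LYP-D3(BJ)/def2-SVP in the gas phase, counted from the minimum at the reactant end of the path; how far a bond has come means the share made of its change in Wiberg bond order between the path's two ends. This step's barrier is 5.6 kcal/mol and its reaction energy +0.3 kcal/mol. The saddle point has O4-Si9 at 1.90 Å (bond order 0.48) and O8-Si9 at 1.90 Å (bond order 0.47).

The 49 steps of its class, computed alike, have a median of 50% for how far the two forming and breaking bonds have come at the saddle point, and eight of ten lie between 49% and 50%; here it is 50% on the mean: this step lies at the upper edge of that span, within a point of its end. Cut in two at their median reaction energy, +0.7 kcal/mol, these steps stand so: the less uphill half has its saddle points at a median of 50%, the other half at 50%: within a point of each other: in this class the two halves do not part; this step is of the less uphill half. Three classes, computed alike and ordered by their median reaction energies, each with that median and, behind it, the median of how far the bonds have come at its saddle points: a 1,5-electrocyclisation of an N-vinyl nitrile imine, 108 steps: -39.9 kcal/mol, 26%; a ring closure of an alpha-diazoimine to a 1,2,3-triazole, 88 steps: -20.4 kcal/mol, 20%; this step's class, 49 steps: +0.7 kcal/mol, 50%. In this step's class the bonds have come within one point of the class's median in eight of ten or more of the steps: so much to allow for on a next step of the class. At the more reliable ωB97M-V/def2-TZVP the median reaction energy for the 1,5-electrocyclisation of an N-vinyl nitrile imine would be about -51 kcal/mol in place of -39.9 kcal/mol.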